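How high is the barrier of the step `O=c1o[cH:7][cH:4][cH:9][cH:6]1.c1ccc(C[CH:3]=[CH2:1])cc1>>O=C1O[C@@H:7]2[CH:4]=[CH:9][C@H:6]1[CH2:1][C@@H:3]2Cc1ccccc1`, and what does that number become as the kind of energy changes?

In the ring partner, C7 is bonded to the ring oxygen and C6 to the carbonyl carbon, with C4 and C9 lying between them. In the alkene, C1 is a terminal methylene and C3 carries the benzyl group. The bonds C6-C1 and C7-C3 form, C1-C3 drops to a single bond and C9-C4 rises to a double bond. The step drawn here, read from left to right, is a Diels-Alder reaction of a 2-pyrone with an alkene.

The forecaster reasoned that the benzyl group would neither withdraw nor strongly donate electrons. It reasoned that no push-pull pairing would narrow the frontier orbital gap. It expected the cost of disturbing the ring's cyclic delocalization to raise the barrier further. The forecaster judged that the approach of the benzyl chain would add to that cost. The forecaster reasoned that trading two pi bonds for two sigma bonds should release energy. It expected the lost delocalization and the bridged bicyclic lactone to eat into that gain.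

Every number needs its convention: what follows is electronic energy at ωB97M-V/def2-TZVP on geometries from B3LYP-D3(BJ)/def2-SVP in the gas phase, with each barrier counted from the separated molecules, wherever nothing else is named. The calculation gives a 20.1 kcal/mol barrier in electronic energy above the separated molecules at ωB97M-V/def2-TZVP//B3LYP-D3(BJ)/def2-SVP in the gas phase. The blind forecast of 27.0 kcal/mol for the barrier in electronic energy above the separated molecules at ωB97M-V/def2-TZVP//B3LYP-D3(BJ)/def2-SVP in the gas phase proved 6.9 kcal/mol too high.

Zero-point energy is the first correction: going from electronic energy to electronic energy with zero-point energy at B3LYP-D3(BJ)/def2-SVP in the gas phase raises the barrier, counted from the separated molecules, by 1.6 kcal/mol. For enthalpy the saddle point shows a 20.9 kcal/mol barrier in enthalpy above the separated molecules at ωB97M-V/def2-TZVP//B3LYP-D3(BJ)/def2-SVP in the gas phase.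

The free energy of activation is the free-energy difference between the saddle point and the separated molecules, the quantity that enters the rate of a step. The harmonic treatment yields a 35.3 kcal/mol barrier in free energy (harmonic, 1 atm) above the separated molecules at ωB97M-V/def2-TZVP//B3LYP-D3(BJ)/def2-SVP in the gas phase. Treating the low modes after Grimme yields a 36.1 kcal/mol barrier in free energy (low modes after Grimme, 1 atm) above the separated molecules at ωB97M-V/def2-TZVP//B3LYP-D3(BJ)/def2-SVP in the gas phase. The standard state is the remaining choice. With the harmonic treatment the step then has a 33.4 kcal/mol barrier in free energy (harmonic, 1 M) above the separated molecules at ωB97M-V/def2-TZVP//B3LYP-D3(BJ)/def2-SVP in the gas phase. With the Grimme treatment it has a 34.2 kcal/mol barrier in free energy (low modes after Grimme, 1 M) above the separated molecules at ωB97M-V/def2-TZVP//B3LYP-D3(BJ)/def2-SVP in the gas phase.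

The saddle point leads on to the bicyclic product. The path has a -20.4 kcal/mol reaction energy in electronic energy between the minima at the two ends of the path at B3LYP-D3(BJ)/def2-SVP in the gas phase. The step shows a -26.1 kcal/mol reaction energy in electronic energy between the minima at the two ends of the path at ωB97M-V/def2-TZVP//B3LYP-D3(BJ)/def2-SVP in the gas phase. The calculation also holds a -32.5 kcal/mol reaction energy in electronic energy between the separate, relaxed molecules of the two sides at ωB97M-V/def2-TZVP//B3LYP-D3(BJ)/def2-SVP in the gas phase. The blind forecast of -16.0 kcal/mol for the reaction energy in electronic energy between the separate, relaxed molecules of the two sides at ωB97M-V/def2-TZVP//B3LYP-D3(BJ)/def2-SVP in the gas phase proved 16.5 kcal/mol too high.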